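Which bonds change in the step `C[Si-:8](C)[S@H+:1]C1(c2ccccc2Cl)CC1>>C[SiH:8](C)[S:1]C1(c2ccccc2Cl)CC1`, what stands at the reacting atoms on each side, and how does its reaction energy shift between two levels of theory?

Si8-H1 has to be made and S1-H1 has to be broken. The step drawn here, read from left to right, is a shift of a hydrogen from sulfur to silicon in the Lewis adduct of a silylene with a single thiol molecule, the second half of the insertion into the S-H bond, computed in the gas phase. The reactant and the product are isomers, with the same atoms on each side of the arrow. The reactant is neutral overall and carries two formal charges, a negative one on Si8 and a positive one on S1, which are directly bonded to each other. Si8 has three partners in the reactant: two methyl carbons and S1. S1 also has three partners there: Si8, H1 and one carbon of a cyclopropane ring. That ring carbon also bears a phenyl ring with a chlorine atom in the ortho position. The product is a neutral molecule with formal charges on none of its atoms. Its Si8 has four partners: the two methyl carbons, S1 and the former H1. Its S1 has two partners, Si8 and the cyclopropane carbon.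

By reaction energy is meant the difference between the reactant and the product, each at its lowest located minimum; the energies are electronic, in the gas phase; the geometries come from B3LYP-D3(BJ)/def2-SVP and stay the same at both levels. From B3LYP-D3(BJ)/def2-SVP to ωB97M-V/def2-TZVP this step's reaction energy goes from -50.9 kcal/mol to -53.8 kcal/mol: a shift of -2.9 kcal/mol. In this class, with 141 steps counted, the shift has its median at -1.7 kcal/mol; -2.5 kcal/mol to -0.9 kcal/mol holds eight of ten; among those counted, this step lies under that span. Given a further step of the class, its reaction energy at B3LYP-D3(BJ)/def2-SVP less 1.7 kcal/mol stands for the one at ωB97M-V/def2-TZVP, allowing 0.8 kcal/mol, that span's farthest reach from its median; what the margin covers is the shift's spread among the counted steps, not the error of either level. For this step the rule yields -50.9 kcal/mol less 1.7 kcal/mol, that is -52.6 kcal/mol, where ωB97M-V/def2-TZVP gives -53.8 kcal/mol, 1.2 kcal/mol away, outside the margin; if the 1.7 kcal/mol is left out, the gap comes to 2.9 kcal/mol.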